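At the reactant end of the path stand two molecules. One is the alcohol `c1coc([CH2:5][OH:1])n1`, the other the imine `C1CC1[N:8]=[CH2:2]`. In the alcohol, a five-membered ring with one oxygen and one nitrogen carries a side chain on the ring carbon that lies between these two heteroatoms. That side chain begins at C5, which bears O1 and H5, and O1 in turn bears H1. In the imine, C2 is double-bonded to N8, and N8 carries a three-membered carbon ring. The step as drawn is `c1coc([CH2:5][OH:1])n1.C1CC1[N:8]=[CH2:2]>>c1coc([CH:5]=[O:1])n1.C1CC1[NH:8][CH3:2]`. The step drawn here, read from left to right, is an uncatalysed transfer of two hydrogens from an alcohol to an imine.

In the drawing, H5 moves from C5 to C2, and H1 moves from O1 to N8. H5-C2 and H1-N8 form, and H5-C5 and O1-H1 break. C5-O1 rises to a double bond and C2-N8 drops to a single bond. The alcohol carbon C5 ends up as the carbon of an aldehyde group, and the imine carbon C2 ends up as a methyl group on N8. The five-membered ring of the alcohol and the three-membered ring of the imine take no part in the drawn changes.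

Throughout, unless something else is named, barriers are counted from the complex of the two partners and given in electronic energy, in the gas phase, at B3LYP-D3(BJ)/def2-SVP. By bond order is meant the Wiberg bond order in the IAO basis. The atoms to look at are H5, between C5 and C2, and H1, between O1 and N8. Once 25% of the stretch of the path in which the bonds change lies behind, the electronic energy at B3LYP-D3(BJ)/def2-SVP in the gas phase has come to 20.9 kcal/mol above the complex of the two partners; H5-C2 measures 1.76 Å (bond order 0.09), H1-N8 measures 1.50 Å (0.21), H5-C5 measures 1.12 Å (0.83), O1-H1 measures 1.01 Å (0.66).

Where does the transition state lie? 49% of the stretch of the path in which the bonds change lies before the transition state. How high is it? The calculation gives a barrier of 33.0 kcal/mol above the complex of the two partners, in electronic energy at B3LYP-D3(BJ)/def2-SVP in the gas phase. Beside it stands a barrier of 39.6 kcal/mol above the complex of the two partners, in electronic energy at ωB97M-V/def2-TZVP//B3LYP-D3(BJ)/def2-SVP in the gas phase. What do the four bonds around H5 and H1 look like at that saddle point? Once 49% of the stretch of the path in which the bonds change lies behind, the electronic energy at B3LYP-D3(BJ)/def2-SVP in the gas phase has come to 33.0 kcal/mol above the complex of the two partners; H5-C2 measures 1.52 Å (bond order 0.33), H1-N8 measures 1.14 Å (0.61), H5-C5 measures 1.29 Å (0.57), O1-H1 measures 1.38 Å (0.28). Is this transition state early, central or late? Early or late is judged here by the bond orders: on average the four forming and breaking bonds have come 51% of their way at the transition state (early under 40%, late over 60%), which makes it central; the place on the way, in per cent of the stretch, is a second measure. The path runs in one stage.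

Further along, the atoms to look at are C2 and N8, the new partners of H5 and H1. Once 98% of the stretch of the path in which the bonds change lies behind, the electronic energy at B3LYP-D3(BJ)/def2-SVP in the gas phase has come to 10.2 kcal/mol above the complex of the two partners; H5-C2 measures 1.12 Å (bond order 0.87), H1-N8 measures 1.02 Å (0.86), H5-C5 measures 1.94 Å (0.06), O1-H1 measures 1.82 Å (0.05). The point at 98% of that stretch is not the path's end: its energy stands 9.0 kcal/mol above the minimum at the product end of the path. For the step as a whole, the calculation finds a reaction energy of 1.2 kcal/mol between the minima at the two ends of the path, in electronic energy at B3LYP-D3(BJ)/def2-SVP in the gas phase.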